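I start with the groups on the reacting atoms in `CC(=O)N[CH:7]=[CH2:3].Clc1ccc([C:8](=[O:5])[O:10][OH:9])cc1>>CC(=O)N[C@H:7]1[CH2:3][O:9]1.Clc1ccc([C:8]([OH:5])=[O:10])cc1`. C7 carries the nitrogen of an acetamide. C3 is a bare methylene end. O9 is the terminal oxygen of the peroxy group, bonded to H9 and O10. O10 sits on the carbonyl carbon C8, and C8 also carries O5 and the chlorophenyl ring.

Now I read off the changes. C3-O9 forms and C7-O9 forms. O9-O10 breaks. O9-H9 breaks and H9-O5 forms. C3-C7 drops to a single bond. O10-C8 rises to a double bond, and C8-O5 drops to a single bond. The product `CC(=O)N[C@H]1CO1` holds a three-membered ring. The other product `O=C(O)c1ccc(Cl)cc1` is a carboxylic acid.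

As drawn, from left to right, this step is an epoxidation of an alkene by a peracid (the Prilezhaev reaction).

How high should the climb be? The forecaster reasoned that the nitrogen on C7 would push lone-pair density into the double bond. That donation should make the alkene a better nucleophile toward O9 and should bring the barrier below that of a plain terminal alkene. The forecaster thought the acetyl group would temper the donation somewhat. The para chlorine should make O9 slightly more electrophilic and should trim the barrier a little further.

The forecaster also weighed the bonds. It reasoned that a π bond, the O9-H9 bond and the weak O9-O10 bond would be traded for two strong carbon-oxygen bonds and a strong oxygen-hydrogen bond. The three-membered ring should take back part of that gain. The forecaster concluded that the step would still release energy overall.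

Now I need an energy. The level is ωB97M-V/def2-TZVP//B3LYP-D3(BJ)/def2-SVP in the gas phase, the energies are given in electronic energy and a barrier is counted from the separated molecules, unless something else is named. The calculation gives a barrier of 19.6 kcal/mol at ωB97M-V/def2-TZVP//B3LYP-D3(BJ)/def2-SVP in the gas phase, in electronic energy, above the separated molecules. The blind forecast of 12.0 kcal/mol for the barrier in electronic energy above the separated molecules at ωB97M-V/def2-TZVP//B3LYP-D3(BJ)/def2-SVP in the gas phase proved 7.6 kcal/mol too low.

I commit to that number as my base and change the kind of energy. Zero-point energy comes in, and I have a barrier of 19.9 kcal/mol at ωB97M-V/def2-TZVP//B3LYP-D3(BJ)/def2-SVP in the gas phase, in electronic energy with zero-point energy, above the separated molecules. Enthalpy is my next stop, with a barrier of 19.8 kcal/mol at ωB97M-V/def2-TZVP//B3LYP-D3(BJ)/def2-SVP in the gas phase, in enthalpy, above the separated molecules. Free energy follows, and harmonic modes give a barrier of 31.8 kcal/mol at ωB97M-V/def2-TZVP//B3LYP-D3(BJ)/def2-SVP in the gas phase, in free energy (harmonic, 1 atm), above the separated molecules. Treating the low modes after Grimme, I write a barrier of 33.3 kcal/mol at ωB97M-V/def2-TZVP//B3LYP-D3(BJ)/def2-SVP in the gas phase, in free energy (low modes after Grimme, 1 atm), above the separated molecules.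

One choice remains. A standard state is the reference concentration assigned to every species when its free energy is quoted: a fixed pressure for a gas, a fixed molarity for a dissolved species. With harmonic modes, the molar state gives a barrier of 29.9 kcal/mol at ωB97M-V/def2-TZVP//B3LYP-D3(BJ)/def2-SVP in the gas phase, in free energy (harmonic, 1 M), above the separated molecules. With the low modes after Grimme, I land on a barrier of 31.4 kcal/mol at ωB97M-V/def2-TZVP//B3LYP-D3(BJ)/def2-SVP in the gas phase, in free energy (low modes after Grimme, 1 M), above the separated molecules.

Where does the count start? So far it has started from the separated molecules. The two partners also form a complex at the reactant end of the path. Counted from that complex, I get a barrier of 25.9 kcal/mol at ωB97M-V/def2-TZVP//B3LYP-D3(BJ)/def2-SVP in the gas phase, in electronic energy, above the complex of the two partners. The free energy from the same zero comes to a barrier of 27.1 kcal/mol at ωB97M-V/def2-TZVP//B3LYP-D3(BJ)/def2-SVP in the gas phase, in free energy (low modes after Grimme, 1 M), above the complex of the two partners.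

Where does the step lead? The path has a reaction energy of -50.1 kcal/mol at ωB97M-V/def2-TZVP//B3LYP-D3(BJ)/def2-SVP in the gas phase, in electronic energy, between the minima at the two ends of the path. The two sides have a reaction energy of -47.9 kcal/mol at ωB97M-V/def2-TZVP//B3LYP-D3(BJ)/def2-SVP in the gas phase, in electronic energy, between the separate, relaxed molecules of the two sides. The blind forecast of -50.0 kcal/mol for the reaction energy in electronic energy between the separate, relaxed molecules of the two sides at ωB97M-V/def2-TZVP//B3LYP-D3(BJ)/def2-SVP in the gas phase proved 2.1 kcal/mol too low.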